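What could the forecaster see? It could see the structures, the level, the medium and which bonds change. It could see no number from the calculation. I start from the same place.

The step as drawn: `CO[C:5]#[CH:7].CCO[BH:4]OCC>>CCO[B:4](OCC)/[CH:7]=[CH:5]/OC`.

As drawn, from left to right, this step is a hydroboration of an alkyne by a free monomeric borane, boron and hydrogen adding to one side over four centres.

Partner A is `[CH:7]#[C:5]OC`, which bears C5 and C7, and partner B is `CCO[BH:4]OCC`, which bears B4 and H4.

I read the drawing. C7 is the terminal carbon of the triple bond and carries a hydrogen. C5 is the internal carbon and carries the methoxy group. B4 carries two ethoxy groups and H4. Two bonds form and one breaks. C7-B4 forms, C5-H4 forms, and B4-H4 breaks. So H4 must move from boron to C5, and boron must attach to C7. The link between C5 and C7 is triple on the left and double on the right.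

Now the reasoning. The forecaster reasoned that the oxygen on C5 would feed electron density into the triple bond. It thought this should make partner A more reactive toward boron. The forecaster argued that the two ethoxy groups would work the other way. They should blunt the electrophilicity of B4 and strengthen the B4-H4 bond. The forecaster concluded that both effects would shape the barrier, with partner B keeping it up and partner A moderating it. The forecaster guessed a definite value for that barrier.

Then the geometry. B4-H4 should stretch appreciably at the saddle point and still be far from broken. C7-B4 should still be long there. The forecaster reasoned that boron attachment should lead in this kind of step while hydride transfer should lag. The forecaster reasoned that the barrier and a strongly exothermic outcome should place the transition state neither at the very start nor near the product. The forecaster concluded that it would be central.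

I turn to the calculation and need energies. The level is ωB97M-V/def2-TZVP//B3LYP-D3(BJ)/def2-SVP in the gas phase and the energies are given in enthalpy, unless something else is named; a barrier is counted from the separated molecules.

I begin with the overall change. The drawn step comes with a reaction energy in enthalpy between the separate, relaxed molecules of the two sides at ωB97M-V/def2-TZVP//B3LYP-D3(BJ)/def2-SVP in the gas phase that comes to -58.5 kcal/mol.

What does it cost to bring the partners into shape? The electronic distortion energy of partner B at B3LYP-D3(BJ)/def2-SVP in the gas phase, 41.5 kcal/mol, is larger than that of partner A, 11.4 kcal/mol. I set the interaction beside those costs. The 11.4 kcal/mol of electronic energy to distort partner A, the 41.5 kcal/mol of electronic energy to distort partner B and the electronic interaction energy of -28.9 kcal/mol between them add up to the barrier of 24.0 kcal/mol in electronic energy above the separated molecules at B3LYP-D3(BJ)/def2-SVP in the gas phase.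

How high is the climb in enthalpy? On the geometries optimised at B3LYP-D3(BJ)/def2-SVP, the saddle point's and those of the minima on both sides, the barrier in enthalpy above the separated molecules in the gas phase comes to 23.4 kcal/mol at B3LYP-D3(BJ)/def2-SVP, 22.1 kcal/mol at PBE0-D3(BJ)/def2-TZVP, 22.3 kcal/mol at ωB97X-D/def2-SVP, 26.3 kcal/mol at ωB97X-D/def2-TZVP and 25.7 kcal/mol at ωB97M-V/def2-TZVP. The blind forecast of 23.0 kcal/mol for the barrier in enthalpy above the separated molecules at ωB97M-V/def2-TZVP//B3LYP-D3(BJ)/def2-SVP in the gas phase was 2.7 kcal/mol too low.

Next I look at the saddle point itself. It has a single imaginary frequency of 560i cm-1. What moves in that mode? C5-H4 makes up 90% of the stretching of the three forming and breaking bonds in the imaginary mode.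

I take the carbon-boron bond now. The optimised structures have C7-B4 at 1.55 Å at the product end of the path and C7-B4 at 1.73 Å at the transition state. The forecast of 1.95 Å for C7-B4 was 0.22 Å too long.

The bond that breaks comes next. The path has B4-H4 at 1.21 Å at the reactant end of the path and B4-H4 at 1.28 Å at the transition state. The forecast of 1.32 Å for B4-H4 was 0.04 Å too long, which counts as a hit.

That leaves the bond that delivers hydrogen to carbon. The structures give C5-H4 at 1.81 Å and C5-H4 at 1.10 Å at the product end of the path.

Where does the charge go? By bond order is meant the Wiberg bond order in the IAO basis, by charge the IAO charge, at B3LYP-D3(BJ)/def2-SVP. Partner A has given up 0.31 e of charge at the transition state, and partner B has taken up 0.31 e of charge at the transition state.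

How far has each bond come? The saddle point carries C7-B4 with a bond order of 0.62 at the transition state, C5-H4 with a bond order of 0.15 and B4-H4 with a bond order of 0.72. I measure each against its own end of the path. C7-B4 has covered 60% of the way to its product bond order. C5-H4 has covered 16% of the way to its product bond order. B4-H4 has covered 24% of the way to its product bond order. The three forming and breaking bonds have made 33% of their change in bond order on average.

The blind forecast that the transition state would be central does not hold: the saddle point is early.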